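`C/[C-:9]=C(\N)[N+:1](N)(N)[CH3:8]`

In the reactant, two amino groups and a methyl group, C8, sit on N1, which bears a formal positive charge, and a second methyl group sits on C9, which bears a formal negative charge: `C/[C-:9]=C(\N)[N+:1](N)(N)[CH3:8]>>C[C:9](=C(N)[N:1](N)N)[CH3:8]`. This step is classed by the bonds that change in it: a carbon-carbon bond forms and a carbon-nitrogen bond breaks; the other members are steps that start from one molecule, taken from a public data set and computed anew, that share this pattern. Of a structure only the changing bonds, and which of them have an atom in common, decide on membership; 10 non-hydrogen atoms is the largest member's size. The reactant is overall neutral, with its two formal charges on atoms that are not directly bonded. N1 carries four substituents: C8, the two amino groups and a carbon of the carbon-carbon double bond. That carbon also bears an amino group of its own, and C9 is the other end of the double bond, with the methyl group as its one other substituent. One carbon atom separates N1 from C9. C8 is the atom common to both changing bonds: C8-N1 breaks and C8-C9 forms, which shifts the methyl group from N1 to C9. In the product, `C[C:9]([CH3:8])=C(N)[N:1](N)N`, C9 bears two methyl groups, N1 is a neutral nitrogen with three substituents, and neither formal charge remains. On geometries from B3LYP-D3(BJ)/def2-SVP throughout: electronic energies in the gas phase, with barriers from the minimum at the reactant end of the path. From B3LYP/def2-SVP to B3LYP-D3(BJ)/def2-SVP this step's barrier goes from 39.6 kcal/mol to 39.8 kcal/mol: by +0.2 kcal/mol. For that change the class's median is +0.3 kcal/mol over 155 steps computed alike; eight of ten lie between -0.3 kcal/mol and +0.8 kcal/mol; this step lies inside that span. The class's median move is small, +0.3 kcal/mol, so it is the allowance that counts; take the barrier at B3LYP/def2-SVP of a next step computed alike and add the median of its class; the barrier at B3LYP-D3(BJ)/def2-SVP should lie within 0.6 kcal/mol of that: in the class itself that held for eight of ten or more of the steps. If nothing is added, this step's barrier at B3LYP/def2-SVP is 0.2 kcal/mol off the one at B3LYP-D3(BJ)/def2-SVP; adding the median gives 39.9 kcal/mol and leaves 0.1 kcal/mol: within the allowance. This step is itself among the 155 steps counted.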